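Question: for the fragmentation `C[C:4](C)([NH2:8])[CH2:9]C[N:2]=[O:6]>>C[C:4](C)=[NH:8].C1[N:2]([OH:6])[CH2:9]1`, which bonds change, in what sequence, and how high is the barrier?

Start with the structure of `C[C:4](C)([NH2:8])[CH2:9]C[N:2]=[O:6]` as drawn. C4 is a saturated carbon that carries two methyl groups, the amino nitrogen N8 and the methylene carbon C9. N8 bears the hydrogen H8. C9 is joined through one further methylene group to the nitroso nitrogen N2, and N2 is doubly bonded to O6. The products are the imine `C[C:4](C)=[NH:8]` and the hydroxylated three-membered ring `[OH:6][N:2]1C[CH2:9]1`. Four bonds must therefore be made or unmade. C9-N2 forms, and a ring of three atoms closes. O6-H8 forms. C4-C9 breaks, which separates the two fragments. N8-H8 breaks. In the drawn structures C4-N8 rises to a double bond and N2-O6 drops to a single bond. The reacting atoms H8, N8, C4, C9, N2 and O6 make up a ring of six atoms at the transition state.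

What would one expect from the structures alone? The forecaster reasoned that the nitroso oxygen would accept the hydrogen willingly, so that the hydrogen transfer should run ahead of the heavy-atom changes. The forecaster pictured the two changes at H8 as parts of one transfer and expected them to go in concert. The forecaster inferred that a leading hydrogen shift with carbon-carbon cleavage and ring closure behind it should give the path two recognizable stages. The forecaster thought the small-ring product would make the step uphill, so that the transition state should sit late. The forecaster judged that cleaving a saturated carbon-carbon bond in this way should be costly, and that the small ring would add to the cost.

Now follow the path from the reactant end. Two conventions are needed. On the energies, barriers are counted from the minimum at the reactant end of the path; unless something else is named they are given in electronic energy, in the gas phase, at B3LYP-D3(BJ)/def2-SVP. On the bonding measures, the bond orders are of Wiberg's kind, in the IAO basis and the charges are IAO charges.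

Look at the carbon-carbon link and at the position of H8 near the start of the changes: at 3% of the stretch of the path in which the bonds change the electronic energy at B3LYP-D3(BJ)/def2-SVP in the gas phase is 24.9 kcal/mol above the minimum at the reactant end of the path, with C9-N2 at 2.28 Å (bond order 0.06), O6-H8 at 1.97 Å (0.03), C4-C9 at 1.85 Å (0.84), N8-H8 at 1.02 Å (0.89).

The next thing to ask is the sequence of the changes. The calculation gives that along the path C4-C9 changes before C9-N2. Likewise, along the path N8-H8 lags behind C4-C9. So the forecast that the hydrogen transfer would run ahead of the heavy-atom changes does not hold. On the two bonds to H8: the blind forecast that the two bonds would change together along the path is left without a verdict here. On the shape of the path: the forecast that the path would run in two stages does not hold: the path runs in one stage.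

Where does the transition state lie? In the calculation, the transition state comes at 67% of the stretch of the path in which the bonds change. On its position: the blind forecast that the transition state would be late does not hold: judged by how far the bond changes have come, the transition state is central.

How high is the top? The calculation gives a 51.5 kcal/mol barrier in electronic energy above the minimum at the reactant end of the path at B3LYP-D3(BJ)/def2-SVP in the gas phase. The second level gives a 60.1 kcal/mol barrier in electronic energy above the minimum at the reactant end of the path at ωB97M-V/def2-TZVP//B3LYP-D3(BJ)/def2-SVP in the gas phase. On the height: the blind forecast of 42.0 kcal/mol for the barrier in electronic energy above the minimum at the reactant end of the path at B3LYP-D3(BJ)/def2-SVP in the gas phase came out 9.5 kcal/mol too low.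

Beyond the top, look at the new ring bond and at where H8 has come to rest near the end of the changes: at 98% of the stretch of the path in which the bonds change the electronic energy at B3LYP-D3(BJ)/def2-SVP in the gas phase is 31.3 kcal/mol above the minimum at the reactant end of the path, with C9-N2 at 1.64 Å (bond order 0.88), O6-H8 at 1.00 Å (0.69), C4-C9 at 2.70 Å (0.03), N8-H8 at 1.60 Å (0.19).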